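What happens to the barrier for opening the ring of `C[C:9]1(C)[O:6][CH:4]=[C:1]1c1ccc(C#N)cc1` when the 4-cyanophenyl group on C1 is replaced by the propanoyl group of `CCC(=O)C1=COC1(C)C`? Anyone planning work with these compounds can start from the drawings. Each molecule carries a four-membered ring with one oxygen in it, two methyl groups on one ring carbon and a double bond in the ring. For the 4-cyanophenyl compound the change is drawn as `C[C:9]1(C)[O:6][CH:4]=[C:1]1c1ccc(C#N)cc1>>C[C:9](C)=[C:1](c1ccc(C#N)cc1)[CH:4]=[O:6]`.

The drawing tells what has to happen. O6-C9 breaks and the ring opens. C1-C9 rises to a double bond, O6-C4 rises to a double bond, and C4-C1 drops to a single bond. The propanoyl compound goes through the same changes on the same labels. The one thing altered is the group on C1. That atom is not an end of the breaking bond, but it is bonded to C9, which is. The change therefore sits next to the bond that goes.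

That leaves three things open. Does the barrier move with the group, and in which direction? How long is O6-C9 at each transition state? Where does each step end?

Read every energy as electronic energy at ωB97M-V/def2-TZVP on geometries from B3LYP-D3(BJ)/def2-SVP in the gas phase unless the sentence names something else, and every barrier as measured from the reactant at its lowest located minimum. Take the barrier to begin with: from the propanoyl member to the 4-cyanophenyl member the barrier in electronic energy above the reactant at its lowest located minimum at ωB97M-V/def2-TZVP//B3LYP-D3(BJ)/def2-SVP in the gas phase goes up by 4.2 kcal/mol, from 23.5 kcal/mol to 27.7 kcal/mol.

Now the transition states, and the breaking bond O6-C9. The calculation has an O6-C9 distance of 2.13 Å at the transition state of the propanoyl member and an O6-C9 distance of 2.10 Å at the transition state of the 4-cyanophenyl member.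

Next comes the place of each saddle point along the path. The bond orders are of Wiberg's kind, in the IAO basis, at B3LYP-D3(BJ)/def2-SVP; on that footing, the transition state is late in both members.

What remains is the end of the step, the open product `CC(C)=C(C=O)c1ccc(C#N)cc1` in one case and `CCC(=O)C(C=O)=C(C)C` in the other. The reaction energy in electronic energy between the reactant and the product, each at its lowest located minimum at ωB97M-V/def2-TZVP//B3LYP-D3(BJ)/def2-SVP in the gas phase for the propanoyl member, -12.9 kcal/mol, is higher than that for the 4-cyanophenyl member, -15.7 kcal/mol.

Beside the first pair of barriers stands a second: the barrier in electronic energy above the reactant at its lowest located minimum at B3LYP-D3(BJ)/def2-SVP in the gas phase for the 4-cyanophenyl member, 23.9 kcal/mol, is higher than that for the propanoyl member, 19.7 kcal/mol.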